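Look at `COC(=O)[c:3]1[cH:8][cH:6]oc(=O)[cH:5]1.C[C:1]#[CH:7]>>COC(=O)[C:3]1=[CH:8][C@@H:6]2OC(=O)[C@H:5]1[CH:7]=[C:1]2C` and ask what sits on the reacting atoms. On the pyrone, C5 stands next to the lactone carbonyl carbon and C6 next to the ring oxygen. The ester group sits on C3, the ring carbon bonded to both C5 and C8. On propyne, C1 carries the methyl group and C7 carries a hydrogen. Which bonds must change? C5-C7 and C6-C1 are the new bonds, C3-C8 rises to a double bond, C3-C5 and C6-C8 drop to single bonds, and C1-C7 drops from a triple to a double bond. As drawn, from left to right, this step is a Diels-Alder reaction of a 2-pyrone with an alkyne.

How high would you put the barrier from the drawing alone? The forecaster reasoned that the ester group would leave the pyrone electron-poor and that propyne would offer only a weak supply of electrons. It expected a weak orbital match. It argued that the ring would have to give up its cyclic conjugation and that the alkyne would have to bend. It judged alkynes to be sluggish partners here. And the far end of the path? The forecaster expected two sigma bonds in place of two pi bonds to release energy. It expected the lost conjugation and the cost of the bridged bicyclic lactone to offset that gain in part.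

Now leave the drawing: what follows is electronic energy at ωB97M-V/def2-TZVP on geometries from B3LYP-D3(BJ)/def2-SVP in the gas phase wherever nothing else is named, with each barrier counted from the separated molecules. The saddle point stands at a 22.6 kcal/mol barrier in electronic energy above the separated molecules at ωB97M-V/def2-TZVP//B3LYP-D3(BJ)/def2-SVP in the gas phase. The blind forecast of 27.0 kcal/mol for the barrier in electronic energy above the separated molecules at ωB97M-V/def2-TZVP//B3LYP-D3(BJ)/def2-SVP in the gas phase lies 4.4 kcal/mol over the calculated value.

But which barrier do you mean? Start with the vibrations, and next comes a 23.6 kcal/mol barrier in electronic energy with zero-point energy above the separated molecules at ωB97M-V/def2-TZVP//B3LYP-D3(BJ)/def2-SVP in the gas phase. The enthalpy of activation is the enthalpy difference between the saddle point and the separated molecules: electronic energy plus zero-point and thermal energy plus the pressure-volume term. Here the calculation has a 23.0 kcal/mol barrier in enthalpy above the separated molecules at ωB97M-V/def2-TZVP//B3LYP-D3(BJ)/def2-SVP in the gas phase. And the free energy? You reach a 35.4 kcal/mol barrier in free energy (harmonic, 1 atm) above the separated molecules at ωB97M-V/def2-TZVP//B3LYP-D3(BJ)/def2-SVP in the gas phase. Change the treatment of the low modes and you arrive at a 35.7 kcal/mol barrier in free energy (low modes after Grimme, 1 atm) above the separated molecules at ωB97M-V/def2-TZVP//B3LYP-D3(BJ)/def2-SVP in the gas phase. Change the standard state as well, one choice at a time: first comes a 33.5 kcal/mol barrier in free energy (harmonic, 1 M) above the separated molecules at ωB97M-V/def2-TZVP//B3LYP-D3(BJ)/def2-SVP in the gas phase, then a 33.8 kcal/mol barrier in free energy (low modes after Grimme, 1 M) above the separated molecules at ωB97M-V/def2-TZVP//B3LYP-D3(BJ)/def2-SVP in the gas phase.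

Now keep the geometries and change the method. The barrier in electronic energy above the separated molecules in the gas phase, always with the saddle point and the minima on both sides as optimised at B3LYP-D3(BJ)/def2-SVP, comes to 18.5 kcal/mol at B3LYP-D3(BJ)/def2-SVP, 17.5 kcal/mol at B3LYP-D3(BJ)/6-31G(d), 21.3 kcal/mol at B3LYP-D3(BJ)/def2-TZVP, 21.2 kcal/mol at M06-2X/6-311+G(d,p) and 22.6 kcal/mol at ωB97M-V/def2-TZVP. Take the basis set of the same functional first: set against B3LYP-D3(BJ)/def2-SVP, B3LYP-D3(BJ)/def2-TZVP//B3LYP-D3(BJ)/def2-SVP raises the barrier, counted from the separated molecules, by 2.8 kcal/mol, both in electronic energy in the gas phase. Then take another functional: set against B3LYP-D3(BJ)/def2-SVP, M06-2X/6-311+G(d,p)//B3LYP-D3(BJ)/def2-SVP raises the barrier, counted from the separated molecules, by 2.7 kcal/mol, both in electronic energy in the gas phase.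

What does a continuum do to the barrier? Going from the gas phase to a conductor-like polarizable continuum model of acetonitrile at B3LYP-D3(BJ)/def2-SVP, in electronic energy, moves the barrier, counted from the separated molecules, by 0.3 kcal/mol, which counts as about the same, and going from the gas phase to the SMD (solvation model based on density) continuum model of acetonitrile at B3LYP-D3(BJ)/def2-SVP, in electronic energy, moves the barrier, counted from the separated molecules, by 0.1 kcal/mol, which counts as about the same. Toluene comes next. Going from the gas phase to a conductor-like polarizable continuum model of toluene at B3LYP-D3(BJ)/def2-SVP, in electronic energy, moves the barrier, counted from the separated molecules, by 0.3 kcal/mol, which counts as about the same, and going from the gas phase to the SMD (solvation model based on density) continuum model of toluene at B3LYP-D3(BJ)/def2-SVP, in electronic energy, moves the barrier, counted from the separated molecules, by 0.2 kcal/mol, which counts as about the same.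

Where does the step lead? The path ends on a reaction energy of -35.5 kcal/mol in electronic energy between the minima at the two ends of the path at ωB97M-V/def2-TZVP//B3LYP-D3(BJ)/def2-SVP in the gas phase. The calculation also has a reaction energy of -32.1 kcal/mol in electronic energy between the minima at the two ends of the path at B3LYP-D3(BJ)/def2-SVP in the gas phase. The step shows a reaction energy of -39.9 kcal/mol in electronic energy between the separate, relaxed molecules of the two sides at ωB97M-V/def2-TZVP//B3LYP-D3(BJ)/def2-SVP in the gas phase. The blind forecast of -25.0 kcal/mol for the reaction energy in electronic energy between the separate, relaxed molecules of the two sides at ωB97M-V/def2-TZVP//B3LYP-D3(BJ)/def2-SVP in the gas phase lies 14.9 kcal/mol over the calculated value.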